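Bonds to make, reading off `COC[C:7]#[N+:9][CH2-:5].FC(F)(F)[C:8]#[N:3]>>COC[C:7]1=[N:9][CH2:5][N:3]=[C:8]1C(F)(F)F`: C7-C8 and C5-N3. Nothing is drawn as breaking, though C8-N3 is drawn triple in the starting cyano group and double in the product, and C7-N9 likewise goes from triple to double. In `COC[C:7]#[N+:9][CH2-:5]`, C5 is the methylene end, formally negative, sitting on N9, which is formally positive, and C7 carries the methoxymethyl group. In `FC(F)(F)[C:8]#[N:3]`, the cyano group is C8 and N3, and C8 carries the trifluoromethyl group. Each molecule brings its atoms to the new ring: C5, N9 and C7 from one, C8 and N3 from the other. The product `COCC1=NCN=C1C(F)(F)F` is a five-membered ring.

The one change: trade that trifluoromethyl group for a propyl group, giving `COC[C:7]#[N+:9][CH2-:5].CCC[C:8]#[N:3]>>CCC[C:8]1=[N:3][CH2:5][N:9]=[C:7]1COC`, with `CCC[C:8]1=[N:3][CH2:5][N:9]=[C:7]1COC` as product. Everything else stays, including `[CH2-:5][N+:9]#[C:7]COC`. The varied group sits directly on C8, an atom that gains a bond, C7-C8. N3, which gains the other new bond, is the neighbour of C8.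

Questions to keep open: How high is the barrier in each member? How evenly do the two new bonds grow? Where does each reaction end up? How do the charges on the reacting atoms compare at the transition state?

Conventions for everything below: energies are given in electronic energy at ωB97M-V/def2-TZVP//B3LYP-D3(BJ)/def2-SVP in the gas phase and a barrier is counted from the separated molecules, unless something else is named. In the calculation, going from the trifluoromethyl member to the propyl member raises the barrier in electronic energy above the separated molecules at ωB97M-V/def2-TZVP//B3LYP-D3(BJ)/def2-SVP in the gas phase by 11.4 kcal/mol, from -1.4 kcal/mol to 10.0 kcal/mol. For a second reading of the two barriers, the barrier in electronic energy above the separated molecules at B3LYP-D3(BJ)/def2-SVP in the gas phase for the trifluoromethyl member, -5.2 kcal/mol, is lower than that for the propyl member, 6.9 kcal/mol.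

Now each transition state, side by side. For what comes next, the bond orders are of Wiberg's kind, in the IAO basis and the charges are IAO charges, at B3LYP-D3(BJ)/def2-SVP. Take C7-C8 and C5-N3 as a pair. How far have they come? The mean share of their change in bond order that the two forming bonds have made at the transition state of the trifluoromethyl member, 17%, is smaller than that at the transition state of the propyl member, 25%. On the path as a whole, the transition state is early in both members. How evenly do the two change? In the optimised structures, the synchronicity at the transition state of the propyl member, 0.87, is larger than that at the transition state of the trifluoromethyl member, 0.72.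

Where does each member land once the ring has closed? The reaction energy in electronic energy between the separate, relaxed molecules of the two sides at ωB97M-V/def2-TZVP//B3LYP-D3(BJ)/def2-SVP in the gas phase for the trifluoromethyl member, -73.7 kcal/mol, is lower than that for the propyl member, -62.7 kcal/mol.

Back to the transition states for the charges. Begin at C8, the atom that carries the varied group. The charge on C8 at the transition state of the trifluoromethyl member, 0.03 e, is more negative than that at the transition state of the propyl member, 0.10 e. On the other molecule, C5 is the atom that meets N3. The charge on C5 at the transition state of the propyl member, -0.14 e, is more positive than that at the transition state of the trifluoromethyl member, -0.17 e. That leaves N3 itself, the neighbour of C8. The charge on N3 at the transition state of the propyl member, -0.33 e, is more negative than that at the transition state of the trifluoromethyl member, -0.27 e. Does the barrier go along with the charge on N3 here?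

In this pair the lower barrier in electronic energy above the separated molecules at ωB97M-V/def2-TZVP//B3LYP-D3(BJ)/def2-SVP in the gas phase goes with the less negative charge on N3 at the transition state.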